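How high is the barrier when the two molecules in `C[C:6](=[O:8])[CH:1]=[C:9]=[O:3].C1CC1[CH:2]=[O:10]>>C[C:6]1=[CH:1][C:9](=[O:3])[O:10][C@H:2](C2CC2)[O:8]1` meet, and what does the transition state look like?

Seeing only these structures, the forecaster reasoned that the ketene carbon C9 should be the natural site of attack for a lone pair on O10. It judged O10 to be the most nucleophilic atom of the aldehyde. The forecaster argued that conjugation with the acyl group should make C9 highly electrophilic. It judged O8 only a modest nucleophile and C2 only a modest electrophile, and it expected the O8-C2 bond to stay long. It expected the C9-O10 bond to be well formed yet still stretched beyond a normal single bond. The forecaster reasoned that the in-plane lone pair of O10 and the in-plane ketene orbital of C9 could interact without the twisting of a normal cycloaddition. That interaction should keep the barrier low. From an exothermic ring closure and a low barrier, the forecaster inferred an early transition state.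

Now let us read the drawing carefully, one atom at a time, and then put each of those thoughts beside the calculation.

The step drawn here, read from left to right, is a [4+2] cycloaddition of an alpha-oxoketene with a carbonyl compound to a 1,3-dioxin-4-one.

Partner A is `C[C:6](=[O:8])[CH:1]=[C:9]=[O:3]`, which bears C1, O3, C6, O8 and C9, and partner B is `[O:10]=[CH:2]C1CC1`, which bears C2 and O10.

Two bonds form, O8-C2 and C9-O10. The ring of the product has six atoms. In the drawing, C6-C1 rises to a double bond. O8-C6 drops to a single bond. C1-C9 drops to a single bond. C2-O10 drops to a single bond. The methyl group stays on C6 and the cyclopropyl ring stays on C2. So the questions for the saddle point are how long the new contacts are and how far each of these changes has gone.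

Take the contact at the ketene carbon. The optimised structure has a C9-O10 distance of 1.99 Å at the transition state. The forecast of 1.75 Å for C9-O10 came out 0.24 Å too short.

Now the contact at the aldehyde carbon, where the structure has an O8-C2 distance of 2.34 Å. The forecast of 2.30 Å for O8-C2 came out 0.04 Å too short, which counts as a hit.

For scale, compare the finished ring, which has a C9-O10 distance of 1.38 Å at the product end of the path and an O8-C2 distance of 1.43 Å.

Lengths are only part of the story, so let us turn to bond orders. Charges are IAO charges and bond orders are Wiberg bond orders in the IAO basis, at B3LYP-D3(BJ)/def2-SVP. The two forming bonds show a C9-O10 bond order of 0.27 at the transition state and an O8-C2 bond order of 0.10. Along the chain of partner A, the calculation has a C6-C1 bond order of 1.17, an O8-C6 bond order of 1.67 and a C1-C9 bond order of 1.47. The two remaining bonds on the list carry a C2-O10 bond order of 1.68 and a C9-O3 bond order of 2.01.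

You can also express the forming bonds as progress. C9-O10 has made 27% of its change in bond order, and O8-C2 has made 10% of its change in bond order. On average the two forming bonds stand at 19% of their change in bond order, and the computed structure has a synchronicity of 0.55 at the transition state.

Where along the path does that place the saddle point? The blind forecast that the transition state would be early holds: the transition state is early.

That leaves the height of the climb, your first question. The level is ωB97M-V/def2-TZVP//B3LYP-D3(BJ)/def2-SVP in the gas phase and the energies are given in electronic energy, unless something else is named; a barrier is counted from the separated molecules.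

Begin with the frontier orbitals of the separated partners. Partner A has the HOMO of partner A at -7.1 eV at B3LYP-D3(BJ)/def2-SVP and the LUMO of partner A at -1.7 eV at B3LYP-D3(BJ)/def2-SVP. Partner B has the HOMO of partner B at -7.0 eV at B3LYP-D3(BJ)/def2-SVP and the LUMO of partner B at -0.7 eV at B3LYP-D3(BJ)/def2-SVP. The gap from the HOMO of partner A to the LUMO of partner B at B3LYP-D3(BJ)/def2-SVP, 6.4 eV, is larger than the gap from the HOMO of partner B to the LUMO of partner A at B3LYP-D3(BJ)/def2-SVP, 5.3 eV.

Across the whole step, the calculation gives a -30.0 kcal/mol reaction energy in electronic energy between the separate, relaxed molecules of the two sides at ωB97M-V/def2-TZVP//B3LYP-D3(BJ)/def2-SVP in the gas phase.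

For the climb itself, one computed value is a barrier of 3.8 kcal/mol in electronic energy above the separated molecules at M06-2X/6-311+G(d,p)//B3LYP-D3(BJ)/def2-SVP in the gas phase. The value that answers your question is a barrier of 3.0 kcal/mol in electronic energy above the separated molecules at ωB97M-V/def2-TZVP//B3LYP-D3(BJ)/def2-SVP in the gas phase. The blind forecast of 12.0 kcal/mol for the barrier in electronic energy above the separated molecules at ωB97M-V/def2-TZVP//B3LYP-D3(BJ)/def2-SVP in the gas phase came out 9.0 kcal/mol too high.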